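`CCOC(=O)c1cccc(-[c:4]2[n:7][s:9][c:5](=O)[o:2]2)c1`

Which of C4-O2, S9-C5, C4-N7 and C5-O2 have to be broken, and which have to be made into multiple bonds? Find all four in the reaction as drawn: `CCOC(=O)c1cccc(-[c:4]2[n:7][s:9][c:5](=O)[o:2]2)c1>>CCOC(=O)c1cccc([C:4]#[N+:7][S-:9])c1.O=[C:5]=[O:2]`. As drawn, from left to right, this step is a loss of carbon dioxide from a 1,3,4-oxathiazol-2-one to a nitrile sulfide.

What is the reactant? You have a benzene ring with two substituents in a meta relation. One is an ethyl ester group, which carries no labelled atom and comes through the step unchanged. The other is a five-membered ring, joined to the benzene ring through C4. Walk round that ring and you meet C4, N7, S9, C5 and O2, and then O2 closes back onto C4. C4 bears the benzene ring, and C5 bears a carbonyl oxygen outside the ring. N7, S9 and O2 have their two ring neighbours and no substituent.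

Which bonds break? Two of them: C4-O2 and S9-C5. Cut both and you have two fragments, one holding C4, N7 and S9, the other holding C5, O2 and the carbonyl oxygen. No bond forms between atoms that start apart. The remaining two changes are changes of order: C5-O2 rises to a double bond, and C4-N7 rises to a triple bond.

What do you have at the end? There are two molecules, and the five-membered ring is gone. In `CCOC(=O)c1cccc([C:4]#[N+:7][S-:9])c1`, C4 bears the benzene ring and a triple bond to N7, N7 has a formal positive charge, and S9, now terminal, has a formal negative charge. In `O=[C:5]=[O:2]`, C5 bears two double bonds to oxygen, and O2 is one of those oxygens.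

Barriers from the reactant at its lowest located minimum, in electronic energy, in the gas phase, on geometries optimised at B3LYP-D3(BJ)/def2-SVP. The barrier of this step: 40.8 kcal/mol at M06-2X/def2-TZVP; 42.0 kcal/mol at ωB97M-V/def2-TZVP; the move, +1.2 kcal/mol. The 170 steps of its class computed alike show +1.1 kcal/mol in the median for that change, eight of ten between +0.7 kcal/mol and +1.2 kcal/mol: this step lies at the upper edge of that span. For a next step of this class computed alike: add the class's median to the barrier at M06-2X/def2-TZVP and allow for 0.4 kcal/mol: in eight of ten or more of these steps the sum lay that near the barrier at ωB97M-V/def2-TZVP. This step's own sum, 41.9 kcal/mol, misses its barrier at ωB97M-V/def2-TZVP by 0.1 kcal/mol: within the allowance; without the median added the miss is 1.2 kcal/mol; this step is one of the 170 steps counted.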